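Start and finish carry the same bonds and the same stereocentres, and one drawing serves for both: `c1(cc(C(F)(F)F)cc(c1)[C@@H](C)O[C@H]1[C@H](c2ccc(F)cc2)[CH2:2][N:4]([C:7]([CH:3](C)[CH3:5])=[O:6])[CH2:1]1)C(F)(F)F`. The step is a turn about the carbon-nitrogen bond of a tertiary amide. The axis is C7-N4. On the nitrogen end sits a pyrrolidine ring, with N4 holding the methylene carbons C1 and C2. On the carbon end sit the carbonyl oxygen O6 and the isopropyl carbon C3, which carries methyl C5 and a second, unlabelled methyl. C1 leads to the ring carbon with the ether oxygen, whose arm ends in a phenyl ring bearing two trifluoromethyl groups. C2 leads to the ring carbon with the fluorophenyl group. Both energies and geometries were produced by OrbMol v2 (a neural network potential). The drawing leaves several things open. Which way do the ring carbons travel around the axis? What happens to the axis bond on the way up? Does N4 stay flat at the top? Do the other bonds at C7 respond? Does the isopropyl group sit still while the amide turns? How tall is the barrier?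

Start with the ring carbons. C1 and C2 trade places: C1 is on the side of O6 at the outset, C2 at the finish. At the top the torsion O6-C7-N4-C1 comes to 58°; it is about 0° at the outset and about 180° at the finish. The torsion angle O6-C7-N4-C2 passes from about 180° at the outset to -61° at the top and to about -5° at the finish. At the top C1 and C2 straddle the carbonyl plane and lean toward O6.

Now the bonds. C7-N4 passes from 1.36 Å at the outset to 1.44 Å at the top and to 1.36 Å at the finish. The sum of the three bond angles at N4 reads about 330° at the top, against 360° at the outset and 360° at the finish. C7-O6 reads 1.21 Å at the top, against 1.22 Å at the outset and 1.22 Å at the finish. C7-C3 goes from 1.52 Å through 1.51 Å at the top to 1.52 Å.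

Then the isopropyl group. C3-C7 turns as well on the way. At the outset the torsion angle C5-C3-C7-O6 is about -90°, at the top 119°, at the finish about -30°.

A note on the method goes here. OrbMol v2 aims to copy ωB97M-V in def2-TZVPD. Now the energies. Barriers count from the starting form, in gas-phase electronic energy. The climb takes a barrier of 15.9 kcal/mol. A single initial conformer underlies the barrier. The end minus the start comes to 0.1 kcal/mol, and the two count as level. Just one of the two ways over the top was calculated.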